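`COC(=O)[CH:6]=[N+:2]=[N-:8].C[C:7]#[CH:9]>>COC(=O)[C@H:6]1[N:2]=[N:8][C:7](C)=[CH:9]1`

`CN(C)C(=O)[CH:6]=[N+:2]=[N-:8].C[C:7]#[CH:9]>>CN(C)C(=O)[C@H:6]1[N:2]=[N:8][C:7](C)=[CH:9]1`

As drawn, from left to right, either reaction is a 1,3-dipolar cycloaddition of a diazo compound to an alkyne.

The single change between the two structures is the group on C6: the methoxycarbonyl member carries a methyl ester there, the dimethylcarbamoyl member a dimethylamide. Both groups are joined to C6 through a carbonyl carbon, and the difference lies on that carbon, where a methoxy oxygen in the one is a dimethylamino nitrogen in the other. C6 is the diazo carbon and holds one hydrogen besides this group; it is double-bonded to N2, which is double-bonded to the terminal nitrogen N8. N2 carries the positive formal charge and N8 the negative one. The partner is the same in both reactions: propyne, with C7 bearing the methyl group and C9 the terminal hydrogen, joined by a triple bond. Two bonds form, C6-C9 and N8-C7, and none is drawn as breaking. C6-N2 drops to a single bond, and C9-C7 drops to a double bond. The changed group sits directly on C6, an atom that gains a bond. Each product is a neutral five-membered ring of C6, N2, N8, C7 and C9, with N2 and N8 doubly bonded and the methyl group on C7.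

The kind of energy and the medium stay the same throughout: electronic energy, in the gas phase; the energies at both levels rest on the geometries optimised at B3LYP-D3(BJ)/def2-SVP; a gap is called only where it is larger than 1.0 kcal/mol; either member's barrier starts from the separated molecules.

For the methoxycarbonyl member the barrier at B3LYP-D3(BJ)/def2-SVP is 16.4 kcal/mol, for the dimethylcarbamoyl member it is 16.7 kcal/mol, a gap of 0.3 kcal/mol: too close to call.

The barriers at ωB97M-V/def2-TZVP are 20.2 kcal/mol for the methoxycarbonyl member and 21.8 kcal/mol for the dimethylcarbamoyl member; the gap is 1.6 kcal/mol, and the lower barrier is the methoxycarbonyl member's.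

Between B3LYP-D3(BJ)/def2-SVP and ωB97M-V/def2-TZVP the two barriers move by +3.8 kcal/mol (the methoxycarbonyl member) and +5.1 kcal/mol (the dimethylcarbamoyl member); with its sign, as the dimethylcarbamoyl member's barrier less the methoxycarbonyl member's, the gap reads +0.3 kcal/mol and then +1.6 kcal/mol: a move of 1.3 kcal/mol.

With 560 pairs of 484 reactions of this class counted, a single barrier moves by a median of 3.5 kcal/mol, the gap of a pair by a median of 0.4 kcal/mol, signs left aside; eight of ten gaps stay within 1.0 kcal/mol; taken over the 403 pairs whose gap is called at B3LYP-D3(BJ)/def2-SVP: the same order at ωB97M-V/def2-TZVP in 370, the other order in 6, too close to call in 27; this pair is among those counted.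

If a further pair of this class is in question, take the gap at B3LYP-D3(BJ)/def2-SVP as the estimate of the gap at ωB97M-V/def2-TZVP, usually to within 1.0 kcal/mol; the barriers themselves move at least twice as far: 3.5 kcal/mol in the median against 0.4 kcal/mol; the 1.0 kcal/mol comes from the spread of the gaps' moves and says nothing of the error of either level.

For this pair the gap's move is 1.3 kcal/mol: beyond the 1.0 kcal/mol that covers eight cases of ten; the order of the two is too close to call at B3LYP-D3(BJ)/def2-SVP and called at ωB97M-V/def2-TZVP, with the methoxycarbonyl member the lower.

How often such an estimate holds was counted on some computed cases of the class; for further cases it may hold less often.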